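Student: How high is the barrier for closing `Cc1cc(O)oc1C` into `CC1=C[C@@]2(O)O[C@@]12C`, and what does the transition state look like?

Tutor: Let us begin with what a forecaster thought who had only the two structures to look at. The forecaster pictured the ring carbons on either side of the ring oxygen bending toward each other until they join. It reasoned that the delocalization of the five-membered ring would have to be given up during the closure. It reasoned also that two small fused rings would have to be built up in the same motion. The forecaster argued that the sense of closure imposed by the ring would be the electronically unfavorable one, so that the transition state should receive no special stabilization. The hydroxyl group and the methyl groups were expected to change the cost only weakly. From all this the forecaster concluded that the barrier should be very high. The forecaster assumed that the product would lie well above the reactant, and it inferred that the transition state should therefore come late. A late transition state would have the new bond already much shortened, and the forecaster guessed its length accordingly.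

Now read the drawn structures yourself. In the labelled reaction `C[c:3]1o[c:2](O)[cH:6][c:8]1C>>C[C@@:3]12O[C@:2]1(O)[CH:6]=[C:8]2C`, C2 carries the hydroxyl group and C3 carries a methyl group, and both are bonded to the ring oxygen. The bond C2-C3 forms, so a three-membered ring of C2, C3 and the oxygen closes. The remaining carbons, C6 and C8, complete a four-membered ring with C2 and C3. In the drawing C2-C6 drops to a single bond, C8-C6 rises to a double bond, and C3-C8 drops to a single bond.

Start with the geometry of the new bond. The calculation gives C2-C3 measuring 1.84 Å at the transition state, on the way to C2-C3 measuring 1.46 Å at the product end of the path. On that length: the blind forecast of 2.00 Å for C2-C3 at the transition state is 0.16 Å longer than the calculated value.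

Next comes the cost of reaching this point. A word on conventions: what follows is electronic energy at M06-2X/def2-TZVP on geometries from B3LYP-D3(BJ)/def2-SVP in the gas phase wherever nothing else is named, with each barrier counted from the minimum at the reactant end of the path. According to the calculation, the path has a single stage. The product minimum is placed by a reaction energy in electronic energy between the minima at the two ends of the path at M06-2X/def2-TZVP//B3LYP-D3(BJ)/def2-SVP in the gas phase that comes to 64.1 kcal/mol. For the climb itself the calculation gives an 89.8 kcal/mol barrier in electronic energy above the minimum at the reactant end of the path at M06-2X/def2-TZVP//B3LYP-D3(BJ)/def2-SVP in the gas phase. On the barrier: the blind forecast of 68.0 kcal/mol for the barrier in electronic energy above the minimum at the reactant end of the path at M06-2X/def2-TZVP//B3LYP-D3(BJ)/def2-SVP in the gas phase lies 21.8 kcal/mol under the calculated value.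

Finally, how far have the bonds come at the saddle point? For this, bond orders are Wiberg bond orders in the IAO basis and charges are IAO charges, at B3LYP-D3(BJ)/def2-SVP. The calculation finds a C2-C3 bond order of 0.39 at the transition state, and C2-C3 has covered 36% of the way to its product bond order. Around the carbon frame it finds a C2-C6 bond order of 0.99, a C8-C6 bond order of 1.51 and a C3-C8 bond order of 1.20. On the position of the transition state along the path: the blind forecast that the transition state would be late does not hold: the transition state is early.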